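`C[C@@H](O)[C@H]1C(=O)N2C([C@@:6](OCC(F)(F)F)([O-:8])[NH+:10]3CCCC3)=C3C[C@@H](CCO)CC[C@@H]3[C@H]12.c1cc[nH:4][c:7](=[O:5])c1`

Bonds to keep apart in this step, O8-H4, H10-O5, N10-H10 and N4-H4: `C[C@@H](O)[C@H]1C(=O)N2C([C@@:6](OCC(F)(F)F)([O-:8])[NH+:10]3CCCC3)=C3C[C@@H](CCO)CC[C@@H]3[C@H]12.c1cc[nH:4][c:7](=[O:5])c1>>C[C@@H](O)[C@H]1C(=O)N2C([C@@:6](OCC(F)(F)F)([OH:8])[N:10]3CCCC3)=C3C[C@@H](CCO)CC[C@@H]3[C@H]12.c1cc[n:4][c:7]([OH:5])c1`. O8-H4 and H10-O5 form; N10-H10 and N4-H4 break. What happens here is a proton relay through 2-pyridone that turns a zwitterionic tetrahedral adduct into the neutral one.

What sits on the reacting atoms? In the substrate, C6 carries O8, formally negative, and N10, formally positive and bearing H10; the trifluoroethoxy group stands on C6 too, and so does a carbon of the ring double bond. In the pyridone, N4 and O5 both sit on C7, with H4 on N4 and O5 double-bonded to C7. So H4 swaps N4 for O8, H10 swaps N10 for O5, and O5-C7 becomes a single bond. Two protons change partner in one elementary step, and in the product O8 and N10 are neutral.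

Open questions for the saddle point. Where does each proton stand between its two partners? Are the two new bonds alike, or is one of them shorter? Do the two breaking bonds match? What happens to C6-O8 and O5-C7? How high is the step, and where does it finish?

The reactant has N10-H10 at 1.05 Å in the path's first minimum and N4-H4 at 1.05 Å at the start of the path. For the two bonds being made, O8-H4 in the transition state, 1.16 Å, is shorter than H10-O5, 1.41 Å. At the two nitrogens, N4-H4 in the transition structure, 1.34 Å, is longer than N10-H10, 1.12 Å. For scale, the new bonds come to O8-H4 at 0.99 Å at the path's end and H10-O5 at 1.00 Å at the path's product end.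

Note to self: Wiberg bond orders were computed with GFN2-xTB. The forming pair shows O8-H4 with a bond order of 0.50 at the saddle and H10-O5 with a bond order of 0.25. The breaking pair shows N10-H10 with a bond order of 0.64 and N4-H4 with a bond order of 0.36. The carbon-oxygen pair shows C6-O8 with a bond order of 1.12 and O5-C7 with a bond order of 1.36.

Now the energy. Counting starts at the starting minimum, in gas-phase electronic energy, where nothing else is named; at the start of the path the molecules form one complex. OrbMol v2 (a neural network potential) produced both geometries and energies. The computation shows a barrier of 5.0 kcal/mol. The step closes with a -2.4 kcal/mol reaction energy, from one end of the path to the other, with the products together as one complex. The path began from one initial conformer. The potential was fitted to ωB97M-V/def2-TZVPD. A fit to DFT on like steps lowered the energy of the saddle point by three tenths of a kcal/mol.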